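Question: for the reaction `c12c(sc([nH]1)=O)[C@H](c1ccc(cc1)OC)[C@@H](CS2)[CH:8]=[O:9].C1[C@H]([N:6]([C:3]2=[CH:2]CCCC2)CC1)[C:1](=O)[OH:4]>>[C@@H]1(/[N+:6](CCC1)=[C:3]1\CCCC[C@H:2]1[C@H:8]([C@@H]1CSc2[nH]c(=O)sc2[C@@H]1c1ccc(OC)cc1)[OH:9])[C:1]([O-:4])=O`, how high is the barrier, and what are the lengths of C8-C2 and O9-H4 in the transition state?

The forecaster pictured an enamine carbon adding to an acid-activated carbonyl. It reasoned that C8-C2 should have the length typical of such an addition at the transition state. The forecaster argued that separated charge would be costly, so the acid proton should neutralise the developing alkoxide as the new bond forms. It reasoned that the transfer should be well advanced at the transition state. It expected H4 to sit slightly past the centre toward O9 because the basicity of the alkoxide should grow with the new bond. The forecaster judged that attraction between acid and carbonyl should offset much of the intrinsic barrier. It expected contact between the aryl group and the catalyst ring to offset more of it. The forecaster concluded that the barrier should be positive.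

The drawn structures show what must change. In the reactants O4 carries H4 in the carboxylic acid group of the proline ring, and C8 is the aldehyde carbon bonded to O9. C2 and C3 share the double bond of the enamine, with N6 on C3. Two bonds form, C8-C2 and O9-H4, and H4-O4 breaks. C3-C2 becomes a single bond, N6-C3 becomes double, and C8-O9 becomes a single bond. In the product N6 bears a positive charge and O4 a negative one, and O9 belongs to a hydroxyl group on C8.

The step is an addition of a proline enamine to an aldehyde.

OrbMol v2 (a neural network potential) produced energies and geometries.

For the numbers that answer the question, gas-phase electronic energy is meant, counted from the isolated molecules, where nothing else is named.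

The step has a reaction energy of -13.2 kcal/mol between the isolated, relaxed molecules of the two sides. The reactants face a 6.5 kcal/mol barrier. The blind forecast of 3.0 kcal/mol for the barrier lies 3.5 kcal/mol under the calculated value. The path started from one starting conformer.

Next comes the new carbon-carbon bond. The calculation returns C8-C2 at 1.98 Å at the transition state. The forecast of 2.00 Å for C8-C2 is 0.02 Å longer than the calculated value. Beside that stands C8-C2 measuring 1.58 Å at the path's end.

Bond orders are Wiberg's, by GFN2-xTB. How far the carbon framework has changed shows in a C8-C2 bond order of 0.45 in the transition structure, beside a C3-C2 bond order of 1.31 and an N6-C3 bond order of 1.37. The two oxygen-bearing groups have a C8-O9 bond order of 1.41 and an O4-C1 bond order of 1.23. Around the proton the picture has an H4-O4 bond order of 0.62 and an O9-H4 bond order of 0.21.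

The proton's distances remain. The acid in the computed structures has H4-O4 of length 0.98 Å in the path's first minimum. O9-H4 at the transition state, 1.44 Å, is longer than H4-O4, 1.06 Å. The blind forecast of 1.22 Å for O9-H4 at the saddle is 0.22 Å shorter than the calculated value. The potential was built to copy ωB97M-V/def2-TZVPD. To match DFT on like steps, the energy of the saddle point was lowered by three tenths of a kcal/mol.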